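Let us stand at the reactant end of the path, with both molecules on the board exactly as drawn. On the left we have the ketene `O=[C:6]=[CH:3]Cl`. C6 is its central carbon, double-bonded to an oxygen on one side and to C3 on the other, and C3 carries a chlorine and a hydrogen. On the right we have the aldehyde `C1CC([CH:5]=[O:2])C1`. C5 is its carbonyl carbon, carrying a hydrogen and a cyclobutyl group, and O2 is the carbonyl oxygen.

Now we write down where this ends: `O=[C:6]1[C@H:3](Cl)[C@H:5](C2CCC2)[O:2]1`. The product holds two rings of four atoms each, the cyclobutyl ring we brought along and a new one of three carbons and an oxygen. Going round the new ring, we meet C6, C3, C5 and O2, and then C6 again. C6 keeps its exocyclic oxygen, C3 keeps its chlorine and C5 keeps its cyclobutyl group.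

Two bonds form, C3-C5 and C6-O2. C3-C6 drops to a single bond, and C5-O2 drops to a single bond.

That leaves us with three things to ask. How high is the pass between the two ends? Where along the path does its top lie? And do C3-C5 and C6-O2 change together, or one after the other?

Two conventions go in the corner of the board. Unless something else is named, an energy here is an electronic energy at B3LYP-D3(BJ)/def2-SVP in the gas phase, and a barrier is counted from the complex of the two partners. Likewise, charges are IAO charges and bond orders are Wiberg bond orders in the IAO basis.

We start our walk with the two pairs of atoms that are to be joined, C3 with C5 and C6 with O2. Our opening stop places them like this: 2% into the stretch of the path in which the bonds change, the electronic energy at B3LYP-D3(BJ)/def2-SVP in the gas phase stands at 10.1 kcal/mol above the complex of the two partners; C3-C5 is 2.70 Å long (bond order 0.03), C6-O2 is 2.21 Å long (0.10).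

Next we look for the top of the pass. Where does it lie? The transition state comes at 27% of the stretch of the path in which the bonds change. For its height, the calculation has a 19.3 kcal/mol barrier in electronic energy above the complex of the two partners at B3LYP-D3(BJ)/def2-SVP in the gas phase, beside a 21.5 kcal/mol barrier in electronic energy above the complex of the two partners at ωB97M-V/def2-TZVP//B3LYP-D3(BJ)/def2-SVP in the gas phase. Which end of the path does this saddle point stand nearer to? Judged by how far the bond changes have come, the transition state is early.

Now we turn to the two new bonds and our last question. Along the path the bonds change in one stage. Each new bond also has its own marker on the path: C3-C5 is half changed at 40% of the stretch of the path in which the bonds change, and C6-O2 is half changed at 30% of that stretch.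

We walk on past the saddle point toward the product end, where C6, C3, C5 and O2 are to stand in the new ring. The same two contacts are what we look at on this side of the pass, and our next stop places them here: 76% into the stretch of the path in which the bonds change, the electronic energy at B3LYP-D3(BJ)/def2-SVP in the gas phase stands at 6.9 kcal/mol below the complex of the two partners; C3-C5 is 1.69 Å long (bond order 0.88), C6-O2 is 1.39 Å long (0.95).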